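A: Take `CNC(=O)[c:9]1[c:5]([O:2][CH2:8][CH:6]=[CH2:11])cc[cH:4][cH:7]1>>CNC(=O)[C@:9]1([CH2:11][CH:6]=[CH2:8])[C:5](=[O:2])C=C[CH:4]=[CH:7]1`. On the left, the ring carbon C5 carries O2, and O2 carries the allyl chain, which runs through C8 and C6 to C11. Next to C5, the ring carbon C9 carries the methylamide group.

B: And on the right?

A: C9 holds the amide group and also the allyl chain, now bound through C11, while C5 has become a ketone carbon. So C9-C11 forms and O2-C8 breaks. C5-O2 rises to a double bond, C8-C6 rises to a double bond, and C6-C11 drops to a single bond. In the ring, C9-C5 drops to a single bond and C4-C7 rises to a double bond.

A: As drawn, from left to right, this step is a Claisen-type [3,3]-sigmatropic rearrangement of an allyl vinyl or allyl aryl ether, sulfide or amine.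

B: Where do the geometries come from?

A: The saddle point and the minima on both sides were optimised at B3LYP-D3(BJ)/def2-SVP. At the saddle point, C9, C5, O2, C8, C6 and C11 form a six-membered ring, in a chair shape. Every other level is a single point on those geometries.

B: Then there are three open questions. How high is the barrier, what is the reaction energy, and how far do both numbers differ from level to level?

A: Start with the geometry's own level. The level is B3LYP-D3(BJ)/def2-SVP in the gas phase, the energies are given in electronic energy and a barrier is counted from the reactant at its lowest located minimum, unless something else is named. The calculation finds a barrier that comes to 28.1 kcal/mol above the reactant at its lowest located minimum, in electronic energy at B3LYP-D3(BJ)/def2-SVP in the gas phase. For the two ends of the step, it has an 11.1 kcal/mol reaction energy between the reactant and the product, each at its lowest located minimum, in electronic energy at B3LYP-D3(BJ)/def2-SVP in the gas phase.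

B: Next comes B3LYP/6-31G(d). What does the step show there?

A: The saddle point now stands at a barrier that comes to 32.0 kcal/mol above the reactant at its lowest located minimum, in electronic energy at B3LYP/6-31G(d)//B3LYP-D3(BJ)/def2-SVP in the gas phase. The two ends of the step are separated by a 12.9 kcal/mol reaction energy between the reactant and the product, each at its lowest located minimum, in electronic energy at B3LYP/6-31G(d)//B3LYP-D3(BJ)/def2-SVP in the gas phase. Set against B3LYP-D3(BJ)/def2-SVP, B3LYP/6-31G(d)//B3LYP-D3(BJ)/def2-SVP raises the barrier, counted from the reactant at its lowest located minimum, by 3.9 kcal/mol; both barriers are in electronic energy in the gas phase.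

B: And the remaining level, ωB97X-D/6-311+G(d,p)?

A: On the same structures, the step has a barrier that comes to 33.4 kcal/mol above the reactant at its lowest located minimum, in electronic energy at ωB97X-D/6-311+G(d,p)//B3LYP-D3(BJ)/def2-SVP in the gas phase. Its two ends are separated by a 7.6 kcal/mol reaction energy between the reactant and the product, each at its lowest located minimum, in electronic energy at ωB97X-D/6-311+G(d,p)//B3LYP-D3(BJ)/def2-SVP in the gas phase. Set against B3LYP-D3(BJ)/def2-SVP, ωB97X-D/6-311+G(d,p)//B3LYP-D3(BJ)/def2-SVP raises the barrier, counted from the reactant at its lowest located minimum, by 5.3 kcal/mol; both barriers are in electronic energy in the gas phase.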